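The bonds to be made and broken in `COC[N+:5](=[CH2:8])[CH-:1][C:6]1=[C:3]([CH3:10])CCC1>>COC[N:5]([CH3:8])/[CH:1]=[C:6]1/CCC[C:3]1=[CH2:10]` are H10-C8 and H10-C10. As drawn, from left to right, this step is a [1,6] shift of hydrogen from a methyl group, cis to the dipole on the far carbon of the vinyl group, to the methylene end of a vinyl azomethine ylide, giving an N-methyl-1-aminodiene. The reactant is a cyclopentene with two substituents on its double bond, a methyl group and the ylide chain. The methyl carbon C10 stands on C3 and holds H10 among its three hydrogens. The ring partner of C3 is C6, which bears C1 of the ylide. C1 has one hydrogen and the formal negative charge, N5 has the formal positive charge and a methoxymethyl group, and C8 is the methylene carbon doubly bonded to N5. H10-C10 breaks, leaving C10 with two hydrogens, and H10-C8 forms, giving C8 three. N5-C8 drops to a single bond, which makes N5 a neutral amine nitrogen and C8 its methyl group. C10-C3 rises to a double bond. C3-C6 drops to a single bond. C6-C1 rises to a double bond, which places C1 in an enamine with N5 and removes the negative charge from C1. The product carries no formal charge: it is a cyclopentane with a methylene group on one ring carbon and the aminomethylidene group on the next. The class is one in which one molecule becomes another; energies, geometries and harmonic frequencies alike come from B3LYP-D3(BJ)/def2-SVP, gas phase; both reaction energies are differences between the reactant and the product, each at its lowest located minimum, product side less reactant side. This step's reaction energy is -21.9 kcal/mol in electronic energy and -21.1 kcal/mol with zero-point energy: a correction of +0.8 kcal/mol. Every vibration keeps some energy even at absolute zero, its zero-point energy, and the correction is the change of that energy; the number of molecules stays the same, so no free motion is traded for vibration: the correction comes from vibrations that have grown stiffer or softer. Across all classes, over 17,607 computed steps in which one molecule becomes another (none larger than 26 non-hydrogen atoms), the median of the corrections is 0.0 kcal/mol and four in five fall between -0.9 kcal/mol and +1.9 kcal/mol; for any such step of a class not counted here the rule by the count of molecules lets the electronic reaction energy stand as the estimate; margin 1.9 kcal/mol. In this one class 127 steps are counted: median correction +1.0 kcal/mol, four fifths of them between +0.6 kcal/mol and +1.6 kcal/mol; this step's own correction lies inside that range. To estimate the reaction energy with zero-point energy of a further step of this class, add 1.0 kcal/mol to its electronic reaction energy and allow a margin of 0.6 kcal/mol (how far that range reaches from its median: at least four in five of the counted steps stay within that margin); the margins told here describe the correction's spread, not the reaction energy's accuracy; a class whose margin is over half of its median (0.6 kcal/mol on 1.0 kcal/mol) settles the correction's sign in four cases of five and leaves its size between +0.6 kcal/mol and +1.6 kcal/mol: the sign carries over, the amount does not. Here the rule by the count of molecules leaves -21.9 kcal/mol as it stands, and the calculation gives -21.1 kcal/mol: a gap of 0.8 kcal/mol, inside that rule's margin of 1.9 kcal/mol. With the class known, -21.9 kcal/mol plus 1.0 kcal/mol comes to -20.9 kcal/mol, which leaves 0.2 kcal/mol to the computed -21.1 kcal/mol, inside the class's margin of 0.6 kcal/mol; on this step the class's rule is the closer of the two.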